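Could you take me through what this ester becomes, atom by atom?

Gladly, and we start from the groups on the reacting atoms in the drawing: `N#Cc1cccc([CH2:3][CH2:4][O:6][CH:9]=[O:5])c1>>N#Cc1cccc([CH:3]=[CH2:4])c1.[O:6]=[CH:9][OH:5]`. The step drawn here, read from left to right, is an ester pyrolysis (syn elimination of an acid from a carboxylic or carbonic ester).

The left side holds one molecule, a formate ester of a two-carbon chain on a benzene ring, and the ring also carries a cyano group meta to that chain. C3 is the chain carbon bonded to the ring, and it holds H3 and a second hydrogen. C4 is the neighbouring methylene carbon, bonded to the ester oxygen O6. O6 is bonded to C9, which bears one hydrogen and the carbonyl oxygen O5.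

The right side holds two molecules: a styrene with its cyano group meta to the vinyl group, and formic acid. The new bond on the product side is H3-O5. The bonds H3-C3 and C4-O6 are gone. C3-C4 rises to a double bond, and this is the vinyl group of the styrene. In the acid, O6-C9 rises to a double bond and C9-O5 drops to a single bond. O6 is now the carbonyl oxygen, and O5 is the hydroxyl oxygen carrying the former H3.

Each reaction energy is taken between the separate, relaxed molecules of the two sides; both levels are run on one set of geometries, from B3LYP-D3(BJ)/def2-SVP; the energies are electronic, in the gas phase.

The reaction energy of this step is 17.7 kcal/mol at B3LYP-D3(BJ)/def2-SVP, 16.3 kcal/mol at ωB97M-V/def2-TZVP: a shift of -1.4 kcal/mol.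

Within the class, over 220 counted steps, the same change of level shifts the reaction energy by -2.0 kcal/mol in the median, by -3.3 kcal/mol to -0.9 kcal/mol in eight of ten; this step is among those counted and lies inside that span.

Given a further step of the class, the reaction energy at ωB97M-V/def2-TZVP is estimated as the one at B3LYP-D3(BJ)/def2-SVP less 2.0 kcal/mol, usually to within 1.3 kcal/mol (how far that span reaches from its median); the margin is on the shift between the two levels alone, not on how accurate either level is.

For this step the rule yields 17.7 kcal/mol less 2.0 kcal/mol, that is 15.7 kcal/mol, against 16.3 kcal/mol at ωB97M-V/def2-TZVP; the two values lie 0.6 kcal/mol apart, inside the margin.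

How often such an estimate holds was counted on some computed cases of the class; for further cases it may hold less often.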